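Question: which molecules stand on the two sides of this step, and which bonds differ between them?

The one molecule on the left, `C[S@:9](=[O:1])[CH:7]1CCC(C#N)(C#N)C[CH2:6]1`, is a six-membered carbon ring. A methylsulfinyl group sits on ring carbon C7 through its sulfur atom S9, which carries O1 and is drawn as a stereocentre. The adjacent ring carbon C6 is a methylene group that bears H6, and on its far side one further methylene group separates it from the ring carbon with two cyano groups. The step as drawn is `C[S@:9](=[O:1])[CH:7]1CCC(C#N)(C#N)C[CH2:6]1>>C[S:9][OH:1].N#CC1(C#N)CC[CH:7]=[CH:6]C1`.

The step drawn here, read from left to right, is a sulfoxide syn elimination.

Two molecules stand on the right. One is `C[S:9][OH:1]`, methanesulfenic acid, with S9, O1 and H6 in one chain. The other is `N#CC1(C#N)C[CH:6]=[CH:7]CC1`, a cyclohexene in which C6 and C7 are the two alkene carbons. One bond is new on the product side: O1-H6. Two bonds are gone: C6-H6 from the ring methylene group, and C7-S9 between the ring and the sulfur atom. The hydrogen on O1 therefore comes from the ring carbon adjacent to the one that held the sulfur atom. The sulfur-oxygen bond is drawn double on the left and single on the right, and C6-C7 rises to a double bond.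

The class is one in which one molecule becomes two; for both reaction energies the reactant side's energy is taken off the product side's: a difference between the separate, relaxed molecules of the two sides; the level is B3LYP-D3(BJ)/def2-SVP in the gas phase, for geometries and harmonic frequencies too. The electronic reaction energy of this step, 13.3 kcal/mol, becomes 10.2 kcal/mol with zero-point energy: the correction amounts to -3.1 kcal/mol. The correction is a change in zero-point energy, the energy that every vibration keeps even at absolute zero: two molecules made from one have fewer vibrations together than the one had. Leaving the class aside and counting all 8,900 computed steps in which one molecule becomes two, none larger than 27 non-hydrogen atoms, the correction has a median of -3.7 kcal/mol, and four in five lie between -5.0 kcal/mol and -2.4 kcal/mol; where no class is known, the rule by the count of molecules serves: take 3.7 kcal/mol off the electronic reaction energy and keep a margin of 1.3 kcal/mol. Within the class, over 127 counted steps, the correction has its median at -2.9 kcal/mol; -3.2 kcal/mol to -2.5 kcal/mol holds four of five; this step's own correction lies inside that range. With the class known, take 2.9 kcal/mol off a further step's electronic reaction energy to get the one with zero-point energy, with a margin of 0.4 kcal/mol, that range's farthest reach from its median, which covers at least four in five of the counted steps; what the margin covers is the correction's spread, not the error of a reaction energy. For this step the estimate by the count of molecules is 9.6 kcal/mol, the computed value 10.2 kcal/mol: 0.6 kcal/mol away, inside the count's margin of 1.3 kcal/mol. The class's rule yields 13.3 kcal/mol less 2.9 kcal/mol, that is 10.4 kcal/mol, and leaves 0.2 kcal/mol to the computed 10.2 kcal/mol: inside the class's margin of 0.4 kcal/mol; of the two the class's rule lands nearer.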